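Groups at the reacting atoms in `C[N+:4](C)([C@@H:6](c1ccncc1)[CH:1]=[CH2:3])[O-:7]>>C[N:4](C)[O:7][CH2:3]/[CH:1]=[CH:6]\c1ccncc1`: N4 carries two methyl groups, the oxygen O7 and C6, while C6 carries a hydrogen, a pyridine ring joined through the carbon opposite the ring nitrogen, and the vinyl group made up of C1 and C3. As drawn, from left to right, this step is a [2,3]-Meisenheimer rearrangement of an allylic amine oxide. The reactant is neutral overall, with a formal plus charge on N4 and a formal minus charge on O7. C6 is a stereocentre and links N4 to the alkene, whose far end, C3, is a methylene end. O7 and C3 are joined only through the chain that runs over N4, C6 and C1, five atoms counted from end to end. C3-O7 forms and C6-N4 breaks. C3-C1 drops to a single bond and C1-C6 rises to a double bond. What is new in `C[N:4](C)[O:7][CH2:3]/[CH:1]=[CH:6]\c1ccncc1`: it is an uncharged hydroxylamine ether, O7 now bears C3, and C6 is an alkene carbon, with the alkene drawn cis, C3 and the pyridine ring on the same side. Both barriers are electronic energies in the gas phase, counted from the reactant at its lowest located minimum, on geometries from B3LYP-D3(BJ)/def2-SVP. This step's barrier is 22.1 kcal/mol at M06-2X/def2-TZVP and 21.9 kcal/mol at ωB97M-V/def2-TZVP: it moves by -0.2 kcal/mol. In its class the 91 steps computed alike have a median move of -1.5 kcal/mol; the middle eight tenths reach from -1.9 kcal/mol to +0.1 kcal/mol: this step lies inside that span. The class moves by -1.5 kcal/mol in the median, by less than its allowance; on a single step the median may help or not; take what M06-2X/def2-TZVP gives for the barrier of a next step computed alike, add the class's median, and the result estimates the ωB97M-V/def2-TZVP barrier within an allowance of 1.6 kcal/mol: of the steps counted, eight of ten or more bear that out. With nothing added this step's barriers at M06-2X/def2-TZVP and at ωB97M-V/def2-TZVP lie 0.2 kcal/mol apart; counting the median in, the sum is 20.6 kcal/mol, the distance 1.3 kcal/mol: within the allowance; here the barrier at M06-2X/def2-TZVP taken as it is lies nearer than the sum. This step is one of the 91 steps counted.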